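Let us put the two structures on the board and begin where the forecaster began. The forecaster thought at once of the product's skeleton and expected it to be very costly to build. The open chain is `N[C:7](=[N:3]/O)/[CH:8]=[CH:1]/N` and the closed product is `N[C@@:7]12[N:3](O)[C@@H:8]1[C@H:1]2N`. In the chain, C1 bears an amino group and is doubly bonded to C8. C8 is joined to C7, which bears the other amino group and is doubly bonded to N3, and N3 carries the hydroxyl group. In the product the new bonds C7-C1 and C8-N3 have closed, so we get two three-membered rings that share one edge.

Now the reasoning, kept short. The forecaster reasoned that two pi bonds would be given up for two sigma bonds in small rings. It reasoned that the step should therefore run strongly against the energy, and that the saddle point should look like the product. The forecaster mistakenly pictured the amino group on C1 as making C1 the nucleophilic end of the chain, whereas in an enamine the nucleophilic carbon is the far one, here C8. It thought that C7 should be the electrophilic partner. The forecaster concluded that C1 would attack C7 as the opening event, and that N3 would then close onto C8. The forecaster expected C7-C1 to be the more developed of the two new contacts at the saddle point, and it expected C8-N3 to be still long. It assumed that some separation of charge would ease the cost of the closure. The forecaster argued that the barrier should all the same pay for both pi bonds and both rings.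

That is the whole of what can be said from the drawing, and we turn to the optimised saddle point. We start with geometry and take the carbon-carbon contact. The saddle point has a C7-C1 distance of 1.51 Å at the transition state, and for scale the closed ring shows a C7-C1 distance of 1.50 Å at the product end of the path. The blind forecast of 1.95 Å for C7-C1 at the transition state came out 0.44 Å too long.

Then the carbon-nitrogen contact across the other ring. Here we find a C8-N3 distance of 2.32 Å, against a C8-N3 distance of 1.44 Å at the product end of the path. On this second distance, the blind forecast of 2.20 Å for C8-N3 at the transition state came out 0.12 Å too short, which counts as a hit.

Distances are one way to look at it, and bond orders are another. A word on definitions before we use them: bond orders are Wiberg bond orders in the IAO basis and charges are IAO charges, at B3LYP-D3(BJ)/def2-SVP. Among the new bonds we have C7-C1 with a bond order of 0.93 at the transition state and C8-N3 with a bond order of 0.30. Counted as progress, C7-C1 has made 98% of its change in bond order, while C8-N3 has made 28% of its change in bond order. On average the two forming bonds stand at 63% of their change in bond order, and the analysis assigns a synchronicity of 0.44 at the transition state.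

What about the bonds that were already there? The old skeleton shows C8-C1 with a bond order of 1.02 at the transition state, C7-C8 with a bond order of 0.27 and C7-N3 with a bond order of 1.45.

Let us also look at the charges, each atom at both places on the path. For the terminal carbon we have C1 with a charge of 0.01 e at the reactant end of the path and C1 with a charge of -0.03 e at the transition state. For its partner we have C7 with a charge of 0.24 e at the reactant end of the path and C7 with a charge of 0.26 e at the transition state. The nitrogen appears as N3 with a charge of -0.24 e at the reactant end of the path and N3 with a charge of -0.13 e at the transition state.

Where on the path does the saddle point sit? The blind forecast that the transition state would be late holds: the saddle point is late.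

The last question is how high all this lies, and we need a convention for that: what follows is electronic energy at M06-2X/def2-TZVP on geometries from B3LYP-D3(BJ)/def2-SVP in the gas phase wherever nothing else is named, with each barrier counted from the minimum at the reactant end of the path. Between the two ends the calculation gives a 50.4 kcal/mol reaction energy in electronic energy between the minima at the two ends of the path at M06-2X/def2-TZVP//B3LYP-D3(BJ)/def2-SVP in the gas phase. For the climb we have three levels to set side by side. One of them yields a barrier in electronic energy above the minimum at the reactant end of the path at B3LYP-D3(BJ)/def2-SVP in the gas phase that comes to 94.5 kcal/mol. Another yields a barrier in electronic energy above the minimum at the reactant end of the path at ωB97M-V/def2-TZVP//B3LYP-D3(BJ)/def2-SVP in the gas phase that comes to 89.5 kcal/mol. The third, our reference, has a barrier in electronic energy above the minimum at the reactant end of the path at M06-2X/def2-TZVP//B3LYP-D3(BJ)/def2-SVP in the gas phase that comes to 92.0 kcal/mol. As for the height, the blind forecast of 48.0 kcal/mol for the barrier in electronic energy above the minimum at the reactant end of the path at M06-2X/def2-TZVP//B3LYP-D3(BJ)/def2-SVP in the gas phase came out 44.0 kcal/mol too low.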